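`CCOC(=O)[C:4]1=[CH:3][C:9](C)(C)[S:2][CH:8]=[CH:6]1`

Notes on the thiopyran opening, starting from the drawing. C9 carries two methyl groups and sits between S2 and C3. C4 carries the ester group and is bonded to C3 and C6. C8 is a ring carbon with one hydrogen, lying between S2 and C6. The step as drawn: `CCOC(=O)[C:4]1=[CH:3][C:9](C)(C)[S:2][CH:8]=[CH:6]1>>CCOC(=O)/[C:4]([CH:3]=[C:9](C)C)=[CH:6]/[CH:8]=[S:2]`.

The step drawn here, read from left to right, is a six-electron ring opening of a 2H-thiopyran, in which the bond from sulfur to the saturated ring carbon breaks, to an open-chain thiocarbonyl compound with a cis middle double bond.

Reading the two sides against each other: S2-C9 breaks. S2-C8, C9-C3 and C4-C6 each rise to a double bond, while C3-C4 and C6-C8 each drop to a single bond.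

From the structures one would expect the substituents to steer the energy balance. The forecaster reasoned that the two methyl groups on C9 would favour opening and that the new C3-C9 double bond would be well stabilised. The forecaster thought that the ester group on C4 would change little because it stays conjugated with a carbon-carbon double bond at both ends. The forecaster judged the thiocarbonyl to be the decisive factor because a carbon-sulfur π bond would be weak next to the single bond it replaces. The forecaster expected conjugation along the chain to recover part of that loss. It concluded that the opening would still be uphill. It thought that the carbon-sulfur bond would stretch easily and that the uphill balance would push the transition state late.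

Now for the height of the saddle point. Here the level is ωB97M-V/def2-TZVP//B3LYP-D3(BJ)/def2-SVP in the gas phase, energies are told in electronic energy and a barrier is measured from the reactant at its lowest located minimum, save where something else is named. The calculation finds a 32.3 kcal/mol barrier in electronic energy above the reactant at its lowest located minimum at ωB97M-V/def2-TZVP//B3LYP-D3(BJ)/def2-SVP in the gas phase. The blind forecast of 31.0 kcal/mol for the barrier in electronic energy above the reactant at its lowest located minimum at ωB97M-V/def2-TZVP//B3LYP-D3(BJ)/def2-SVP in the gas phase lies 1.3 kcal/mol under the calculated value and counts as a hit.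

Next, the kinds of energy, starting from that bare electronic number. With zero-point energy included, the saddle point stands at a 30.9 kcal/mol barrier in electronic energy with zero-point energy above the reactant at its lowest located minimum at ωB97M-V/def2-TZVP//B3LYP-D3(BJ)/def2-SVP in the gas phase. Enthalpy comes to a 31.0 kcal/mol barrier in enthalpy above the reactant at its lowest located minimum at ωB97M-V/def2-TZVP//B3LYP-D3(BJ)/def2-SVP in the gas phase.

The free energy of activation is the free-energy difference between the saddle point and the reactant, with thermal and entropy terms included for both at a chosen temperature and standard state.

The harmonic treatment yields a 30.6 kcal/mol barrier in free energy (harmonic, 1 atm) above the reactant at its lowest located minimum at ωB97M-V/def2-TZVP//B3LYP-D3(BJ)/def2-SVP in the gas phase. Treating the low modes differently yields a 30.6 kcal/mol barrier in free energy (low modes after Grimme, 1 atm) above the reactant at its lowest located minimum at ωB97M-V/def2-TZVP//B3LYP-D3(BJ)/def2-SVP in the gas phase. Changing the standard state brings a 30.6 kcal/mol barrier in free energy (harmonic, 1 M) above the reactant at its lowest located minimum at ωB97M-V/def2-TZVP//B3LYP-D3(BJ)/def2-SVP in the gas phase. Both changes at once bring a 30.6 kcal/mol barrier in free energy (low modes after Grimme, 1 M) above the reactant at its lowest located minimum at ωB97M-V/def2-TZVP//B3LYP-D3(BJ)/def2-SVP in the gas phase.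

On to the level of theory, with the structures kept. The barrier in electronic energy above the reactant at its lowest located minimum in the gas phase, always with the saddle point and the minima on both sides as optimised at B3LYP-D3(BJ)/def2-SVP, comes to 23.7 kcal/mol at B3LYP-D3(BJ)/def2-SVP, 30.9 kcal/mol at M06-2X/def2-TZVP, 28.9 kcal/mol at PBE0-D3(BJ)/def2-TZVP, 29.9 kcal/mol at ωB97X-D/def2-SVP and 32.3 kcal/mol at ωB97M-V/def2-TZVP.

Each one can also be set against the level of the geometries. Set against B3LYP-D3(BJ)/def2-SVP, M06-2X/def2-TZVP//B3LYP-D3(BJ)/def2-SVP raises the barrier, counted from the reactant at its lowest located minimum, by 7.2 kcal/mol; both barriers are in electronic energy in the gas phase. Set against B3LYP-D3(BJ)/def2-SVP, PBE0-D3(BJ)/def2-TZVP//B3LYP-D3(BJ)/def2-SVP raises the barrier, counted from the reactant at its lowest located minimum, by 5.2 kcal/mol; both barriers are in electronic energy in the gas phase. Set against B3LYP-D3(BJ)/def2-SVP, ωB97X-D/def2-SVP//B3LYP-D3(BJ)/def2-SVP raises the barrier, counted from the reactant at its lowest located minimum, by 6.2 kcal/mol; both barriers are in electronic energy in the gas phase.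

Continuum solvent goes last on the list. Going from the gas phase to a conductor-like polarizable continuum model of acetonitrile at B3LYP-D3(BJ)/def2-SVP, in electronic energy, moves the barrier, counted from the reactant at its lowest located minimum, by 0.2 kcal/mol: the two values count as about the same. Next, going from the gas phase to the SMD (solvation model based on density) continuum model of acetonitrile at B3LYP-D3(BJ)/def2-SVP, in electronic energy, moves the barrier, counted from the reactant at its lowest located minimum, by 0.3 kcal/mol: the two values count as about the same. For the other solvent, going from the gas phase to a conductor-like polarizable continuum model of toluene at B3LYP-D3(BJ)/def2-SVP, in electronic energy, moves the barrier, counted from the reactant at its lowest located minimum, by 0.1 kcal/mol: the two values count as about the same. Then, going from the gas phase to the SMD (solvation model based on density) continuum model of toluene at B3LYP-D3(BJ)/def2-SVP, in electronic energy, moves the barrier, counted from the reactant at its lowest located minimum, by 0.2 kcal/mol: the two values count as about the same.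

Now the open chain at the far end of the step.

The path has a reaction energy of 19.6 kcal/mol in electronic energy between the minima at the two ends of the path at B3LYP-D3(BJ)/def2-SVP in the gas phase.

It also has a reaction energy of 26.0 kcal/mol in electronic energy between the minima at the two ends of the path at ωB97M-V/def2-TZVP//B3LYP-D3(BJ)/def2-SVP in the gas phase.

The step shows a reaction energy of 20.8 kcal/mol in electronic energy between the reactant and the product, each at its lowest located minimum at ωB97M-V/def2-TZVP//B3LYP-D3(BJ)/def2-SVP in the gas phase.

The blind forecast of 9.0 kcal/mol for the reaction energy in electronic energy between the reactant and the product, each at its lowest located minimum at ωB97M-V/def2-TZVP//B3LYP-D3(BJ)/def2-SVP in the gas phase lies 11.8 kcal/mol under the calculated value.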